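`[C@@H:10]1([OH:2])[C@@H:12]([OH:7])[C@H:1]([C@H:6]([C@@H:11]([C@@H:5]1[OH:9])[OH:8])[OH:13])[NH:3]C(/C(=C/c1cc(c(O[C@@H]2O[C@@H]([C@@H](O)[C@@H]2O)C(=O)C)cc1)O)C)=O`

Start with the groups around the ring: the amide nitrogen N3 sits on C1, and hydroxyl oxygens sit on the other ring carbons, O7 on C12, O2 on C10, O9 on C5 with its hydrogen H9, O8 on C11 and O13 on C6. Now look at the whole molecule: `[C@@H:10]1([OH:2])[C@@H:12]([OH:7])[C@H:1]([C@H:6]([C@@H:11]([C@@H:5]1[OH:9])[OH:8])[OH:13])[NH:3]C(/C(=C/c1cc(c(O[C@@H]2O[C@@H]([C@@H](O)[C@@H]2O)C(=O)C)cc1)O)C)=O`. The amide on N3 leads outward to an aromatic ring and then a sugar, and neither belongs to the moving part, which is the ring C1-C12-C10-C5-C11-C6. What does this ring do? The step is a cyclohexane ring leaving its chair. Where does it begin? The chair is the one in which N3 on C1 is axial, O7 on C12 is equatorial, O2 on C10 is equatorial, O9 on C5 is axial, O8 on C11 is equatorial and O13 on C6 is equatorial. The energies and structures come from a neural network potential, OrbMol v2.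

The forecaster saw N3 and O9 axial on opposite faces and still judged this chair the better one, reasoning that the other chair pushed the ring's oxygens axial. Leaving it meant crossing a crest where ring bonds eclipsed, and the forecaster took the bare cyclohexane ring as the yardstick for that cost. Neighbouring oxygens forced toward eclipsing and a stretched chain of hydroxyl contacts seemed to add to it, while the axial groups, tilting outward, seemed to give some back. Rotating hydroxyl hydrogens, H9 among them, looked able to hold contacts, and the forecaster settled a little above the parent barrier. In the twist-boat, the axial groups were thought to turn roughly pseudo-equatorial and the hydroxyl network to re-form, which placed the end form a little under the parent gap yet clearly above the chair. The distant sugar and aromatic parts were treated as spectators.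

What did the calculation find? From the chair the ring passes to a twist-boat. The potential was fitted to ωB97M-V in def2-TZVPD. C10-O2 turns as well on the way, and a turn about C5-O9 comes with the motion. The ring's puckering amplitude is 0.59 Å in the chair, 0.61 Å at the top and 0.76 Å in the twist-boat. Barriers start from the first minimum, as gas-phase electronic energy. The ring crosses a barrier of 12.8 kcal/mol. The path was traced from one starting conformer. It then settles behind a return barrier of 3.9 kcal/mol. Counted from the start, the final form is 8.9 kcal/mol higher. A chair with an axial group need not be the lower of the ring's two chairs. The step ends before the other chair, which was left out. How did the forecast fare? The forecast of 10.5 kcal/mol for the barrier lay 2.3 kcal/mol too low. The forecast of 4.5 kcal/mol for the end minus the start turned out 4.4 kcal/mol too low.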